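I start with what is drawn. The diene is `FC(F)(F)[C:6]([CH:9]=[CH2:7])=[CH2:8]`. A trifluoromethyl group sits on C6, the inner carbon; C7 and C8 are the methylene ends. The other partner is `CNC(=O)[CH:3]=[CH2:5]`, with the methylamide carbonyl on C3 and a bare methylene at C5. C7-C5 forms. C8-C3 forms. C9-C6 rises to a double bond, while C7-C9, C6-C8 and C3-C5 drop to single bonds. The product `CNC(=O)[C@@H]1CCC=C(C(F)(F)F)C1` holds a six-membered ring.

What would one expect from this alone? The forecaster reasoned that trading two pi bonds for two sigma bonds should release a lot of energy. It reasoned that the substituted ring alkene and the amide on C3 should take a bit of that release away. For the barrier, the forecaster thought both partners were electron-poor, so that the pairing should be a poor one. It reasoned that the amide nitrogen feeds its lone pair back into the carbonyl, so the amide should help less than an ester. An exo approach was expected to add a further penalty.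

Now I need energies, so I fix the convention: what follows is electronic energy at ωB97M-V/def2-TZVP on geometries from B3LYP-D3(BJ)/def2-SVP in the gas phase wherever nothing else is named, with each barrier counted from the separated molecules. For this exo saddle point, with the amide carbonyl s-cis to the reacting C3-C5 double bond, the calculation gives a barrier of 14.5 kcal/mol in electronic energy above the separated molecules at ωB97M-V/def2-TZVP//B3LYP-D3(BJ)/def2-SVP in the gas phase. The blind forecast of 24.0 kcal/mol for the barrier in electronic energy above the separated molecules at ωB97M-V/def2-TZVP//B3LYP-D3(BJ)/def2-SVP in the gas phase was 9.5 kcal/mol too high. On the energy of the whole step, the blind forecast of -35.0 kcal/mol for the reaction energy in electronic energy between the separate, relaxed molecules of the two sides at ωB97M-V/def2-TZVP//B3LYP-D3(BJ)/def2-SVP in the gas phase was 15.6 kcal/mol too high.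

I move through the kinds of energy. With vibrations at their lowest level I get a barrier of 16.2 kcal/mol in electronic energy with zero-point energy above the separated molecules at ωB97M-V/def2-TZVP//B3LYP-D3(BJ)/def2-SVP in the gas phase. The enthalpy version is a barrier of 15.5 kcal/mol in enthalpy above the separated molecules at ωB97M-V/def2-TZVP//B3LYP-D3(BJ)/def2-SVP in the gas phase. The free energy of activation is the free-energy gap between the saddle point and the chosen starting point, thermal and entropic terms included. Here it comes out as a barrier of 29.0 kcal/mol in free energy (harmonic, 1 atm) above the separated molecules at ωB97M-V/def2-TZVP//B3LYP-D3(BJ)/def2-SVP in the gas phase. Treating the soft vibrations differently yields a barrier of 30.1 kcal/mol in free energy (low modes after Grimme, 1 atm) above the separated molecules at ωB97M-V/def2-TZVP//B3LYP-D3(BJ)/def2-SVP in the gas phase. Changing the standard state as well yields a barrier of 28.2 kcal/mol in free energy (low modes after Grimme, 1 M) above the separated molecules at ωB97M-V/def2-TZVP//B3LYP-D3(BJ)/def2-SVP in the gas phase.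

Then the zero. The two partners can meet in a complex, and from there I find a barrier of 19.6 kcal/mol in electronic energy above the complex of the two partners at ωB97M-V/def2-TZVP//B3LYP-D3(BJ)/def2-SVP in the gas phase. In free energy the same starting point gives a barrier of 22.9 kcal/mol in free energy (harmonic, 1 atm) above the complex of the two partners at ωB97M-V/def2-TZVP//B3LYP-D3(BJ)/def2-SVP in the gas phase.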